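`c1ccc([C@H:9]([F:2])[CH2:4][SiH3:5])nc1>>[F:2][SiH3:5].c1ccc([CH:9]=[CH2:4])nc1`

`FC(F)(F)c1ccc([C@H:9]([F:2])[CH2:4][SiH3:5])cc1>>[F:2][SiH3:5].FC(F)(F)c1ccc([CH:9]=[CH2:4])cc1`

Read from left to right, both reactions drawn here are of one class: each is a four-centre beta-elimination of a 2-substituted ethylsilane.

The 2-pyridyl member and the 4-(trifluoromethyl)phenyl member share one reacting core: a two-carbon chain with a silyl group on C4 and a fluorine, F2, on C9. C4 is a methylene carbon bonded to silicon, Si5, which carries three hydrogens. C9 carries one hydrogen and is a stereocentre as drawn. In both reactions, Si5-F2 forms, Si5-C4 and C9-F2 break, and C4-C9 rises to a double bond.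

The one group that differs stands directly on C9, an atom that loses its bond to F2 and becomes one end of the new double bond. In the 2-pyridyl member, this group is a six-membered ring with one nitrogen, bonded to C9 through the ring carbon next to that nitrogen. In the 4-(trifluoromethyl)phenyl member, it is a benzene ring bonded to C9, with a trifluoromethyl group on the ring carbon opposite the point of attachment. Neither ring has a bond that forms or breaks.

The products are fluorosilane, the same in both reactions, and an alkene in which C9 and C4 make up a vinyl group on the ring: the pyridine ring of the 2-pyridyl member, or the substituted benzene ring of the 4-(trifluoromethyl)phenyl member.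

Every barrier below is computed at B3LYP-D3(BJ)/def2-SVP in the gas phase; for either member a barrier is the height above the reactant at its lowest located minimum; gaps of 1.0 kcal/mol or less are left uncalled; no structure is optimised anew for the other kind of energy: geometries and harmonic frequencies are those of B3LYP-D3(BJ)/def2-SVP; the free energies are for 298.15 K, each molecule taken as an ideal gas at 1 atm.

In electronic energy, the 2-pyridyl member has a barrier of 34.8 kcal/mol and the 4-(trifluoromethyl)phenyl member one of 32.5 kcal/mol; the gap is 2.3 kcal/mol, and the lower barrier is the 4-(trifluoromethyl)phenyl member's.

In free energy the barrier is 32.8 kcal/mol for the 2-pyridyl member and 31.9 kcal/mol for the 4-(trifluoromethyl)phenyl member: 0.9 kcal/mol apart, and so too close to call.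

Going from electronic energy to free energy, the barrier of the 2-pyridyl member moves by -2.0 kcal/mol, that of the 4-(trifluoromethyl)phenyl member by -0.6 kcal/mol; with its sign, as the 4-(trifluoromethyl)phenyl member's barrier less the 2-pyridyl member's, the gap reads -2.3 kcal/mol and then -0.9 kcal/mol: a move of 1.4 kcal/mol.

Taking the counted pairs of the class together, 187 pairs of 146 reactions, 1.3 kcal/mol is the median size of a barrier's move and 0.6 kcal/mol that of a gap's; eight of ten gaps move by 1.2 kcal/mol or less; where the gap is called in electronic energy, in 154 pairs, the order holds in free energy in 138, turns in none and is too close to call in 16; the count takes in this pair too.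

Turning to a further pair of the class, what the gap is in electronic energy serves as the estimate in free energy, and eight of ten stay within 1.2 kcal/mol of that; against a gap's 0.6 kcal/mol, a barrier's own median move is 1.3 kcal/mol: twice as much or more; how true the harmonic treatment is lies outside these numbers.

This pair's gap moves by 1.4 kcal/mol, beyond the allowance of 1.2 kcal/mol; and the order that is called in electronic energy cannot be called in free energy.

How often such an estimate holds was counted on some computed cases of the class; for further cases it may hold less often.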